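Start with the drawing, and look at what sits on the reacting atoms: `CCC[C:8]#[N+:9][S-:3].c1csc([CH:6]=[CH2:1])c1>>CCC[C:8]1=[N:9][S:3][CH2:1][C@@H:6]1c1cccs1`. Partner A is `CCC[C:8]#[N+:9][S-:3]`, which bears S3, C8 and N9, and partner B is `[CH2:1]=[CH:6]c1cccs1`, which bears C1 and C6. In partner A you find a propyl chain on C8, and N9 stands between C8 and S3. In partner B the thiophene ring hangs on C6, while C1 is the bare methylene end of the vinyl group.

What has to happen? Two new bonds form, C8-C6 and S3-C1. C6-C1 drops to a single bond, and C8-N9 is drawn triple on the left and double on the right. The product holds a new five-membered ring with one sulfur and one nitrogen in it. The step drawn here, read from left to right, is a 1,3-dipolar cycloaddition of a nitrile sulfide to an alkene.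

What would you say from the structures alone? The forecaster reasoned that partner A should be a high-energy dipole with poor stabilisation, and that it should react readily from the complex of the two partners. It expected the carbon end of partner A to be the more reactive and more localised terminus. It expected the sulfur end to be large and soft and to carry a diffuse negative charge. The forecaster concluded that C8-C6 should be further along than S3-C1 at the transition state. It also guessed a length for each forming bond, and it expected the S3-C1 contact to be the longer of the two.

Now go to the transition state. How far apart are the reacting atoms there? The optimised structure has 2.26 Å for C8-C6 and 2.58 Å for S3-C1 at the transition state. Hold those against the finished bonds, with C8-C6 measuring 1.54 Å at the product end of the path and S3-C1 measuring 1.85 Å. On the carbon-carbon distance, the blind forecast of 2.20 Å for C8-C6 at the transition state came out 0.06 Å too short, which counts as a hit. The forecast of 2.65 Å for S3-C1 came out 0.07 Å too long, which counts as a hit.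

How far has each bond come? The charges are IAO charges and the bond orders are of Wiberg's kind, in the IAO basis, at B3LYP-D3(BJ)/def2-SVP. C8-C6 stands at 29% of its change in bond order at the transition state, and S3-C1 stands at 35% of its change in bond order. You can also read the two multiple bonds at this point, with a bond order of 2.18 for C8-N9 and a bond order of 1.54 for C6-C1. Does one forming bond run in front? The blind forecast that C8-C6 would be further along than S3-C1 at the transition state has the numbers leaning against it: they put S3-C1 ahead in its change in bond order, though not by enough on every measure for a firm call.

Where does the saddle point lie between the two ends? The saddle point is early, and on average the two forming bonds stand at 32% of their change in bond order at the transition state. How many stages does the path have? The path has a single stage. And which way does charge flow between the partners? Partner A has given up 0.07 e of charge at the transition state, and partner B has taken up 0.07 e of charge at the transition state.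

So how high is the climb? What follows is electronic energy with zero-point energy at ωB97M-V/def2-TZVP on geometries from B3LYP-D3(BJ)/def2-SVP in the gas phase wherever nothing else is named, with each barrier counted from the complex of the two partners. The calculation arrives at a barrier in electronic energy with zero-point energy above the complex of the two partners at ωB97M-V/def2-TZVP//B3LYP-D3(BJ)/def2-SVP in the gas phase that comes to 14.4 kcal/mol. For the height, the blind forecast of 11.0 kcal/mol for the barrier in electronic energy with zero-point energy above the complex of the two partners at ωB97M-V/def2-TZVP//B3LYP-D3(BJ)/def2-SVP in the gas phase came out 3.4 kcal/mol too low. And where does the step end? The path closes with a reaction energy in electronic energy with zero-point energy between the minima at the two ends of the path at ωB97M-V/def2-TZVP//B3LYP-D3(BJ)/def2-SVP in the gas phase that comes to -37.5 kcal/mol.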